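I start at the reactant end, with every bond still as drawn. The molecule is `C/[CH:5]=[C:1](\C)[C:6](=O)[N:9]=O`. I read it atom by atom. C5 carries a methyl group and a hydrogen. It is double-bonded to C1. C1 carries its own methyl group and is joined to the carbonyl carbon C6. C6 holds its oxygen and the nitroso nitrogen N9.

Now the product, `C[CH:5]([N:9]=O)[C:1](C)=[C:6]=O`. N9 has left C6 and sits on C5. C6 keeps its oxygen and is now double-bonded to C1, so a ketene unit has appeared. I list the changes. C5-N9 forms. C6-N9 breaks. C1-C5 drops to a single bond. C6-C1 rises to a double bond. The whole nitroso group migrates along a chain of three carbons.

I count the reacting atoms: C5, C1, C6, N9. At the transition state they form a ring of four atoms.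

What is open? How high is the barrier? Where on the path does the transition state lie? How do the two bonds to N9 stand at the top? Does the change come in one go or in several?

I fix my conventions, and then I walk. On bonding, charges are IAO charges and bond orders are Wiberg bond orders in the IAO basis. On energy, what follows is electronic energy at B3LYP-D3(BJ)/def2-SVP in the gas phase wherever nothing else is named, with each barrier counted from the minimum at the reactant end of the path.

I begin the walk by looking at N9 and its two carbon partners. The calculation finds that at 2% of the stretch of the path in which the bonds change the electronic energy at B3LYP-D3(BJ)/def2-SVP in the gas phase is 16.2 kcal/mol above the minimum at the reactant end of the path, with C5-N9 at 2.67 Å (bond order 0.04), C6-N9 at 1.59 Å (0.84).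

Next I look for the top. I keep my eye on the same two distances. Where is the saddle point? In the computed path, the transition state lies at 52% of the stretch of the path in which the bonds change. There, at 52% of the stretch of the path in which the bonds change the electronic energy at B3LYP-D3(BJ)/def2-SVP in the gas phase is 33.8 kcal/mol above the minimum at the reactant end of the path, with C5-N9 at 2.24 Å (bond order 0.38), C6-N9 at 2.19 Å (0.32).

I ask about position. Judged by how far the bond changes have come, the transition state is central.

I ask about the two bonds to N9 at that point. The bond orders say that at the transition state, C5-N9 is less advanced than C6-N9.

I want the midpoint of each of these two changes. C6-N9 is half changed at 41% of the stretch of the path in which the bonds change. C5-N9 is half changed at 58% of that stretch.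

I ask about the shape of the whole change. Along the path the bonds change in one stage.

Now the height. The path's own top gives a barrier of 33.8 kcal/mol in electronic energy above the minimum at the reactant end of the path at B3LYP-D3(BJ)/def2-SVP in the gas phase. A single-point energy on the same geometries gives a barrier of 41.8 kcal/mol in electronic energy above the minimum at the reactant end of the path at ωB97M-V/def2-TZVP//B3LYP-D3(BJ)/def2-SVP in the gas phase.

One look remains, on the product side. I check N9 against C5 and against C6 once again. Here at 77% of the stretch of the path in which the bonds change the electronic energy at B3LYP-D3(BJ)/def2-SVP in the gas phase is 26.1 kcal/mol above the minimum at the reactant end of the path, with C5-N9 at 1.96 Å (bond order 0.67), C6-N9 at 2.48 Å (0.10).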